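`C/[CH:8]=[CH:3]/C.N#Cc1ccc([C:5](=[O:9])[O:10][OH:4])cc1>>C[C@@H:8]1[C@@H:3](C)[O:4]1.N#Cc1ccc([C:5]([OH:9])=[O:10])cc1`

`C/[CH:8]=[CH:3]/CC#N.N#Cc1ccc([C:5](=[O:9])[O:10][OH:4])cc1>>C[C@H:8]1[C@H:3](CC#N)[O:4]1.N#Cc1ccc([C:5]([OH:9])=[O:10])cc1`

Read from left to right, both reactions drawn here are of one class: each is an epoxidation of an alkene by a peracid (the Prilezhaev reaction).

The one change between the two drawings is the group on C3: a methyl group in the methyl member and, in the cyanomethyl member, a cyanomethyl group, which is a methylene carrying a cyano group. C3 is one of the two alkene carbons, and the changed group sits directly on it, on an atom that gains a bond. The other alkene carbon, C8, bears a methyl group in both members, and both alkenes are drawn trans. The oxidant is the same peracid in both: a benzene ring with a cyano group on one side and, opposite it, the peracid group, in which C5 carries a double bond to O9 and a single bond to O10, O10 is joined to O4, and O4 holds H4.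

Both members make and break the same bonds. C8-O4 and C3-O4 form, and H4-O9 forms. O4-O10 breaks and O4-H4 breaks. C8-C3 drops to a single bond, O10-C5 rises to a double bond, and C5-O9 drops to a single bond.

From the alkene comes an epoxide, a three-membered ring of two carbons and one oxygen, with a methyl group on one ring carbon and the changed group on the other. From the peracid comes the matching carboxylic acid, the same in both members.

For either member a barrier is the height above the separated molecules; each structure is the one optimised in the gas phase, with the solvent model added by a single-point calculation; electronic energy and the level B3LYP-D3(BJ)/def2-SVP apply to every barrier here; which barrier is the lower is said only for gaps over 1.0 kcal/mol.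

For the methyl member the barrier in the gas phase is 7.8 kcal/mol, for the cyanomethyl member it is 10.6 kcal/mol; between the two lies a gap of 2.8 kcal/mol, the methyl member being the lower.

In a conductor-like polarizable continuum model of toluene one finds a barrier of 6.9 kcal/mol for the methyl member and of 9.6 kcal/mol for the cyanomethyl member; between the two lies a gap of 2.7 kcal/mol, the methyl member being the lower.

With the change of medium the methyl member's barrier moves by -0.9 kcal/mol and the cyanomethyl member's by -1.0 kcal/mol: the gap (the cyanomethyl member's barrier less the methyl member's) goes from +2.8 kcal/mol to +2.7 kcal/mol and so moves by 0.1 kcal/mol.

For the 549 pairs counted in this class, which 402 reactions make up, by size, the median move is 0.8 kcal/mol for a barrier and 0.3 kcal/mol for a gap, and eight gaps of ten move by 0.7 kcal/mol or less; of the 388 pairs whose gap is called in the gas phase, the order in the conductor-like model of toluene is the same in 357, the reverse in none and too close to call in 31; the count takes in this pair too.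

When a further pair of the class is taken up, take the gap in the gas phase as the estimate of the gap in the conductor-like model of toluene, usually to within 0.7 kcal/mol; a single barrier is another matter: its median move, 0.8 kcal/mol, is at least twice the gap's, 0.3 kcal/mol; the 0.7 kcal/mol comes from the spread of the gaps' moves and says nothing of the error of the continuum model.

This pair's own move of the gap, 0.1 kcal/mol, lies within the 0.7 kcal/mol that covers eight cases of ten; the pair's order holds: the methyl member has the lower barrier in the gas phase and in the conductor-like model of toluene.

How often such an estimate holds was counted on some computed cases of the class; for further cases it may hold less often.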